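The forecaster pictured both new bonds of `C=C[C:2]#[N+:6][O-:3].CCO[C:5]#[CH:1]>>C=C[c:2]1[n:6][o:3][c:5](OCC)[cH:1]1` as partly made at one transition state. As drawn, from left to right, this step is a 1,3-dipolar cycloaddition of a nitrile oxide to an alkyne. Partner A is `C=C[C:2]#[N+:6][O-:3]`, which bears C2, O3 and N6, and partner B is `[CH:1]#[C:5]OCC`, which bears C1 and C5. Partner A carries a vinyl group on C2, and C2 is joined through N6 to O3 in a chain of three atoms. Partner B has a triple bond between C1 and C5, with a hydrogen on C1 and an ethoxy group on C5. Two bonds form, C2-C1 and O3-C5. The product holds a five-membered ring of C2, N6, O3, C5 and C1, and both groups stay where they stood.

The forecaster reasoned that the ethoxy group on C5 would donate into the triple bond, and that C1 would become the nucleophilic end. C5 should then be the electrophilic end of that bond. On partner A, C2 should be the electrophilic end and O3 the nucleophilic one. The vinyl group should make C2 somewhat more accepting. C1 should therefore meet C2 first, and O3 should reach C5 later. The forecaster expected C2-C1 to be substantially advanced at the transition state. O3-C5 was expected to stay long there, since oxygen was thought to be the weaker bond-forming partner. The forecaster concluded that the transition state would lie early, with both bonds far from their final lengths. The forecaster reasoned that donation into the alkyne should lower the barrier relative to an unactivated alkyne. The forecaster judged that a strongly exothermic step should also have its climb kept down. The forecaster reasoned that counting from the weakly bound complex would add to that climb.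

What has to be known first is the geometry of the saddle point. How long is C2-C1 there? The optimised structure has C2-C1 measuring 2.13 Å at the transition state, set beside C2-C1 measuring 1.43 Å at the product end of the path. The blind forecast of 2.15 Å for C2-C1 at the transition state proved 0.02 Å too long, which counts as a hit. And what of O3-C5? The saddle point shows O3-C5 measuring 2.85 Å, set beside O3-C5 measuring 1.34 Å at the product end of the path. The blind forecast of 2.55 Å for O3-C5 at the transition state proved 0.30 Å too short.

Lengths alone leave open what the electrons are doing, so a second measure has to be brought in. By bond order is meant the Wiberg bond order in the IAO basis, by charge the IAO charge, at B3LYP-D3(BJ)/def2-SVP. How far has each new bond come at the saddle point? The calculation finds C2-C1 with a bond order of 0.29 at the transition state and O3-C5 with a bond order of 0.11. C2-C1 has covered 24% of the way to its product bond order, and O3-C5 has covered 10% of the way to its product bond order. On average the two forming bonds stand at 17% of their change in bond order. The blind forecast that the transition state would be early holds: the transition state is early.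

What has become of the bonds already present in the partners? The same structure has N6-O3 with a bond order of 1.40 at the transition state, C2-N6 with a bond order of 2.06 and C1-C5 with a bond order of 2.45.

Which orbitals have to be compared before anything is said about the flow of charge? Partner B has the HOMO of partner B at -6.5 eV at B3LYP-D3(BJ)/def2-SVP, and partner A has the LUMO of partner A at -1.6 eV at B3LYP-D3(BJ)/def2-SVP. The gap from the HOMO of partner A to the LUMO of partner B at B3LYP-D3(BJ)/def2-SVP, 8.1 eV, is larger than the gap from the HOMO of partner B to the LUMO of partner A at B3LYP-D3(BJ)/def2-SVP, 5.0 eV. How much charge has crossed between the partners at the saddle point? Partner B has given up 0.11 e of charge at the transition state, and partner A has taken up 0.11 e of charge at the transition state.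

Only now can the energy be asked about, and a sceptic wants its terms fixed beforehand. What follows is electronic energy at ωB97M-V/def2-TZVP on geometries from B3LYP-D3(BJ)/def2-SVP in the gas phase, with each barrier counted from the complex of the two partners, wherever nothing else is named. What separates the two ends of the path? The step as a whole carries a -89.6 kcal/mol reaction energy between the minima at the two ends of the path, in electronic energy at ωB97M-V/def2-TZVP//B3LYP-D3(BJ)/def2-SVP in the gas phase. What does it cost each partner to take on its shape at the saddle point? The electronic distortion energy of partner B at B3LYP-D3(BJ)/def2-SVP in the gas phase, 5.6 kcal/mol, is smaller than that of partner A, 14.8 kcal/mol. Against that cost stands an electronic interaction energy of -13.3 kcal/mol between the two distorted partners at the transition state at B3LYP-D3(BJ)/def2-SVP in the gas phase. How high, then, is the climb from the complex, and how much does the answer depend on the method? With the saddle point and the minima on both sides kept as optimised at B3LYP-D3(BJ)/def2-SVP, the barrier in electronic energy above the complex of the two partners in the gas phase comes to 13.8 kcal/mol at B3LYP-D3(BJ)/def2-SVP, 12.0 kcal/mol at B3LYP-D3(BJ)/6-31G(d), 14.3 kcal/mol at B3LYP-D3(BJ)/def2-TZVP, 17.5 kcal/mol at M06-2X/6-31G(d) and 18.2 kcal/mol at ωB97M-V/def2-TZVP. The blind forecast of 14.0 kcal/mol for the barrier in electronic energy above the complex of the two partners at ωB97M-V/def2-TZVP//B3LYP-D3(BJ)/def2-SVP in the gas phase proved 4.2 kcal/mol too low.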